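At the reactant end of the path the molecule is an open chain, `CC(/C=N/c1ccc(OC(F)(F)F)cc1)=[N+]=[N-]`, and the step as drawn is `C[C:5](/[CH:9]=[N:6]/c1ccc(OC(F)(F)F)cc1)=[N+:4]=[N-:8]>>C[c:5]1[cH:9][n:6](-c2ccc(OC(F)(F)F)cc2)[n:8][n:4]1`. The step drawn here, read from left to right, is a ring closure of an alpha-diazoimine to a 1,2,3-triazole. Reading the left side atom by atom, C5 carries a methyl group and stands between two neighbours in the chain, N4 and C9. N4 bears the formal positive charge and is double-bonded to both C5 and N8, and N8 bears the formal negative charge at the end of the diazo unit. C9 carries one hydrogen and is double-bonded to N6. N6 carries the aryl ring, whose trifluoromethoxy group stands para to the nitrogen. The chain N8, N4, C5, C9, N6 has five atoms, with N6 and N8 at its two ends and no bond between them. On the right side the same five atoms make up a five-membered ring, closed by N6-N8. One bond forms, N6-N8, and no bond breaks in the drawing. N4 and N8 are bonded on both sides of the arrow, and so are C5 and C9, and N6 and C9. Each ring atom keeps its neighbours from the chain, and N8 and N6 each gain one new neighbour. In the ring drawn with localised bonds, C9-C5 rises to a double bond, and N6-C9 and N4-C5 each drop to a single bond. The methyl group on C5 and the aryl ring on N6 stay attached to the same atoms on both sides.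

From here on the path supplies energies and bond orders. Barriers are counted from the minimum at the reactant end of the path; unless something else is named they are given in electronic energy, in the gas phase, at B3LYP-D3(BJ)/def2-SVP. Bond orders are Wiberg bond orders in the IAO basis and charges are IAO charges. On the climb the bond to look at is N6-N8: 25% into the stretch of the path in which the bonds change, the electronic energy at B3LYP-D3(BJ)/def2-SVP in the gas phase stands at 6.7 kcal/mol above the minimum at the reactant end of the path; N6-N8 is 2.34 Å long (bond order 0.26). Where does the transition state lie? The transition state lies at 29% of the stretch of the path in which the bonds change. Judged by how far the bond changes have come, the transition state is early. How high is the transition state? The calculation gives a barrier in electronic energy above the minimum at the reactant end of the path at B3LYP-D3(BJ)/def2-SVP in the gas phase that comes to 6.8 kcal/mol. Beside it stands a barrier in electronic energy above the minimum at the reactant end of the path at ωB97M-V/def2-TZVP//B3LYP-D3(BJ)/def2-SVP in the gas phase that comes to 9.1 kcal/mol. The path runs in two stages through a single transition state, with no minimum between them.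

Past the transition state the atoms to look at are again N6 and N8: 51% into the stretch of the path in which the bonds change, the electronic energy at B3LYP-D3(BJ)/def2-SVP in the gas phase stands at 5.6 kcal/mol above the minimum at the reactant end of the path; N6-N8 is 2.03 Å long (bond order 0.50). The point at 51% of that stretch is not the path's end: its energy stands 25.9 kcal/mol above the minimum at the product end of the path. The step has a reaction energy of -20.3 kcal/mol in electronic energy between the minima at the two ends of the path at B3LYP-D3(BJ)/def2-SVP in the gas phase. Where on the path does N6-N8 reach half of its change? N6-N8 reaches half of its change at 63% of the stretch of the path in which the bonds change.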